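`O=[C:9]1[CH2:4]/[C:8](=C/OC(F)(F)F)[O:1]1>>O=[C:9]=[CH2:4].FC(F)(F)OC=[C:8]=[O:1]`

`C[Si](C)(C)C/C=[C:8]1/[CH2:4][C:9](=O)[O:1]1>>C[Si](C)(C)CC=[C:8]=[O:1].O=[C:9]=[CH2:4]`

Each of the two reactions drawn here, read from left to right, is a [2+2] cycloreversion of a 4-alkylidene beta-lactone to two ketenes.

The trifluoromethoxy member and the (trimethylsilyl)methyl member share one core: a four-membered lactone ring with an exocyclic carbon-carbon double bond. Going round the ring, O1 is bonded to the carbonyl carbon C9, C9 to the methylene carbon C4, C4 to C8, and C8 back to O1. C9 carries the carbonyl oxygen outside the ring, and C8 carries the exocyclic double bond. In both reactions the ring comes apart across two opposite sides: C4-C8 breaks, C9-O1 breaks, and no new bond forms between separate atoms. C4-C9 rises to a double bond, and O1-C8 rises to a double bond. The one change between the members is the group on the outer carbon of the exocyclic double bond. That carbon is attached to C8, a reacting atom, and the group stands on it, one carbon away from C8. The trifluoromethoxy group is joined through its oxygen, the (trimethylsilyl)methyl group through its methylene carbon. C4 and C9 leave as plain ketene in both reactions. C8 and O1 leave with the outer carbon and its group as a second ketene, which bears the trifluoromethoxy group in the one member and the (trimethylsilyl)methyl group in the other.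

For either member a barrier is the height above the reactant at its lowest located minimum; the numbers compared are electronic energies in the gas phase; no lower barrier is named where the two lie within 1.0 kcal/mol; the geometries come from B3LYP-D3(BJ)/def2-SVP for both levels.

The barriers at B3LYP-D3(BJ)/def2-SVP are 46.5 kcal/mol for the trifluoromethoxy member and 48.8 kcal/mol for the (trimethylsilyl)methyl member: the trifluoromethoxy member has the lower barrier, by 2.3 kcal/mol.

The trifluoromethoxy member's barrier stands at 41.5 kcal/mol and the (trimethylsilyl)methyl member's at 44.7 kcal/mol at B3LYP-D3(BJ)/def2-TZVP; the trifluoromethoxy member's is the lower by 3.2 kcal/mol.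

With the change of level the trifluoromethoxy member's barrier moves by -5.0 kcal/mol and the (trimethylsilyl)methyl member's by -4.1 kcal/mol; the gap between the two, counted as the (trimethylsilyl)methyl member's barrier less the trifluoromethoxy member's, changes from +2.3 kcal/mol to +3.2 kcal/mol, by 0.9 kcal/mol.

Among 39 counted pairs that 40 reactions of the class form, a gap moves by 0.3 kcal/mol in the median where a barrier moves by 4.1 kcal/mol (sizes alone), and by 0.6 kcal/mol or less in eight pairs of ten; counted over the 25 pairs whose gap is called at B3LYP-D3(BJ)/def2-SVP: the same order at B3LYP-D3(BJ)/def2-TZVP in 25, the other order in none, too close to call in none; the count takes in this pair too.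

Should a further pair of this class come up, carry the gap over from B3LYP-D3(BJ)/def2-SVP to B3LYP-D3(BJ)/def2-TZVP unchanged and allow 0.6 kcal/mol, which covers eight cases of ten; the barriers themselves move at least twice as far: 4.1 kcal/mol in the median against 0.3 kcal/mol; the 0.6 kcal/mol comes from the spread of the gaps' moves and says nothing of the error of either level.

Here the gap moves by 0.9 kcal/mol, which is beyond the allowance of 0.6 kcal/mol; the order of the two holds, with the trifluoromethoxy member the lower at B3LYP-D3(BJ)/def2-SVP as at B3LYP-D3(BJ)/def2-TZVP.

How often such an estimate holds was counted on some computed cases of the class; for further cases it may hold less often.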